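In the nitrone `[CH2:4]=[N+:7]([O-:1])CC`, N7 carries an ethyl group, a double bond to the methylene carbon C4 and a single bond to O1. The formal charges sit on these neighbours: plus on N7, minus on O1. In the alkyne `[CH:6]#[C:8]Cc1ccccn1`, the triple bond joins C6, the terminal carbon with its hydrogen, to C8, the inner carbon. C8 carries a methylene link, and that link leads to a pyridine ring at the ring carbon beside the ring nitrogen. The reaction as drawn is `CC[N+:7](=[CH2:4])[O-:1].c1ccc(C[C:8]#[CH:6])nc1>>CC[N:7]1[CH2:4][CH:6]=[C:8](Cc2ccccn2)[O:1]1`.

The step drawn here, read from left to right, is a 1,3-dipolar cycloaddition of a nitrone to an alkyne.

Two bonds form. C4-C6 closes between the methylene carbon and the terminal alkyne carbon, and O1-C8 closes between the oxygen and the inner alkyne carbon. C4-N7 drops to a single bond, and the drawing has a double bond between C6 and C8 in place of the triple bond. The product `CC[N:7]1[CH2:4][CH:6]=[C:8](Cc2ccccn2)[O:1]1` holds a ring of five atoms and carries no formal charges. In that ring, N7 keeps the ethyl group and C8 keeps the methylene link to the pyridine ring, so this group ends up on the carbon bonded to O1.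

What follows is electronic energy at B3LYP-D3(BJ)/def2-SVP in the gas phase, with each barrier counted from the complex of the two partners, wherever nothing else is named. The bond orders are of Wiberg's kind, in the IAO basis. Along the computed path, look at C4-C6 and O1-C8: the point at 3% of the stretch of the path in which the bonds change has an electronic energy at B3LYP-D3(BJ)/def2-SVP in the gas phase of 6.8 kcal/mol above the complex of the two partners, with 2.61 Å for C4-C6 (bond order 0.06), 2.56 Å for O1-C8 (0.06).

How high is the barrier? In the calculation the climb comes out as a barrier of 15.7 kcal/mol at B3LYP-D3(BJ)/def2-SVP in the gas phase, in electronic energy, above the complex of the two partners. Beside it stands a barrier of 19.0 kcal/mol at ωB97M-V/def2-TZVP//B3LYP-D3(BJ)/def2-SVP in the gas phase, in electronic energy, above the complex of the two partners.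

Where does the transition state lie? The transition state lies at 38% of the stretch of the path in which the bonds change.

How far have the two forming bonds come at that saddle point? The two forming bonds have made 32% of their change in bond order at the transition state, on average: by that measure (under 40% early, over 60% late) it is early; where it lies on the way, in per cent of the stretch, is another measure. The path runs in one stage.

Return now to C4-C6 and O1-C8, the two new bonds of the ring: the point at 96% of the stretch of the path in which the bonds change has an electronic energy at B3LYP-D3(BJ)/def2-SVP in the gas phase of 32.0 kcal/mol below the complex of the two partners, with 1.54 Å for C4-C6 (bond order 0.98), 1.50 Å for O1-C8 (0.93). From the point at 96% of that stretch the energy has 10.2 kcal/mol yet to fall to the minimum at the product end of the path. The step has a reaction energy of -42.2 kcal/mol at B3LYP-D3(BJ)/def2-SVP in the gas phase, in electronic energy, between the minima at the two ends of the path.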